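In `F[C:1](/[CH:7]=[CH:9]/CCC[CH:5]=[CH2:6])=[CH2:2]>>F[C:1]1=[CH:7][C@H:9]2CCC[C@H:5]2[CH2:6][CH2:2]1`, a fluorine sits on C1, which stands between the methylene end C2 and C7. C1 is double-bonded to C2 and C7 is double-bonded to C9, so C2, C1, C7 and C9 make up a conjugated pair of double bonds. C9 carries a tether of three methylene groups. The tether ends at C5, whose double bond runs out to the methylene end C6. The step drawn here, read from left to right, is an intramolecular Diels-Alder reaction.

Which bonds change in this step? C9-C5 forms and C2-C6 forms. C1-C2 drops to a single bond, C9-C7 drops to a single bond, C5-C6 drops to a single bond, and C7-C1 rises to a double bond. The fluorine therefore ends up on a ring double bond. The product as drawn has a five-membered ring fused to a six-membered ring. At the saddle point, the ring fusion is cis.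

That saddle point and the minima on both sides were optimised at B3LYP-D3(BJ)/def2-SVP, and every other level here is a single point on those structures. How far does the barrier differ from one level to the next? And what becomes of the reaction energy? Unless the sentence names something else, read every energy as electronic energy at B3LYP-D3(BJ)/def2-SVP in the gas phase and every barrier as measured from the reactant at its lowest located minimum.

Start with the two levels that share a basis set. Set against B3LYP-D3(BJ)/def2-SVP, B3LYP/6-31G(d)//B3LYP-D3(BJ)/def2-SVP raises the barrier, counted from the reactant at its lowest located minimum, by 4.5 kcal/mol; both barriers are in electronic energy in the gas phase. The other level on that basis set comes next. Set against B3LYP-D3(BJ)/def2-SVP, B3LYP-D3(BJ)/6-31G(d)//B3LYP-D3(BJ)/def2-SVP moves the barrier, counted from the reactant at its lowest located minimum, by 0.2 kcal/mol: the two values count as about the same; both barriers are in electronic energy in the gas phase. The next level differs from the geometry's own in its basis set alone. Set against B3LYP-D3(BJ)/def2-SVP, B3LYP-D3(BJ)/def2-TZVP//B3LYP-D3(BJ)/def2-SVP raises the barrier, counted from the reactant at its lowest located minimum, by 2.2 kcal/mol; both barriers are in electronic energy in the gas phase. The last level carries another functional and another basis set. Set against B3LYP-D3(BJ)/def2-SVP, M06-2X/6-311+G(d,p)//B3LYP-D3(BJ)/def2-SVP raises the barrier, counted from the reactant at its lowest located minimum, by 3.4 kcal/mol; both barriers are in electronic energy in the gas phase.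

What are the barriers themselves? Level after level on the same structures (the saddle point and the minima on both sides, from B3LYP-D3(BJ)/def2-SVP), the barrier in electronic energy above the reactant at its lowest located minimum in the gas phase reads 24.7 kcal/mol at B3LYP-D3(BJ)/def2-SVP, 29.2 kcal/mol at B3LYP/6-31G(d), 24.5 kcal/mol at B3LYP-D3(BJ)/6-31G(d), 26.9 kcal/mol at B3LYP-D3(BJ)/def2-TZVP and 28.1 kcal/mol at M06-2X/6-311+G(d,p).

How much energy does the closing of the two rings release at each level? The geometry's own level comes first, and the step shows a reaction energy of -34.2 kcal/mol in electronic energy between the reactant and the product, each at its lowest located minimum at B3LYP-D3(BJ)/def2-SVP in the gas phase. The two levels with the shared basis set are next, beginning with a reaction energy of -31.1 kcal/mol in electronic energy between the reactant and the product, each at its lowest located minimum at B3LYP/6-31G(d)//B3LYP-D3(BJ)/def2-SVP in the gas phase. Its partner gives a reaction energy of -34.3 kcal/mol in electronic energy between the reactant and the product, each at its lowest located minimum at B3LYP-D3(BJ)/6-31G(d)//B3LYP-D3(BJ)/def2-SVP in the gas phase. The change of basis set alone brings a reaction energy of -28.5 kcal/mol in electronic energy between the reactant and the product, each at its lowest located minimum at B3LYP-D3(BJ)/def2-TZVP//B3LYP-D3(BJ)/def2-SVP in the gas phase. The last level closes the series with a reaction energy of -35.8 kcal/mol in electronic energy between the reactant and the product, each at its lowest located minimum at M06-2X/6-311+G(d,p)//B3LYP-D3(BJ)/def2-SVP in the gas phase.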